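Start with what is drawn. The diene is `CS[c:6]1[cH:7][cH:3][cH:9]o1`, a furan ring of five atoms with a methylthio group on C6, the carbon next to the ring oxygen. C9, on the other side of that oxygen, carries only hydrogen, and so do C7 and C3. The alkene partner is `C/[CH:1]=[CH:2]/C=O`: C1 bears a methyl group, C2 bears the aldehyde group. With labels the step is `CS[c:6]1o[cH:9][cH:3][cH:7]1.C/[CH:1]=[CH:2]/C=O>>CS[C@@:6]12O[C@@H:9]([CH:3]=[CH:7]1)[C@@H:2](C=O)[C@@H:1]2C`.

Two new bonds are drawn in the product. C6-C1 forms, which joins the carbon with the sulfur group to the carbon with the methyl group. C9-C2 forms, which joins the unsubstituted furan carbon to the carbon with the aldehyde. C1-C2, C6-C7 and C3-C9 drop to single bonds, and C7-C3 rises to a double bond. The product `CS[C@:6]12[CH:7]=[CH:3][C@H:9](O1)[C@@H:2](C=O)[C@@H:1]2C` keeps the oxygen as a bridge between C6 and C9. At the saddle point the reacting atoms form a ring of six atoms, in the endo arrangement, with the enal s-cis.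

The saddle point and the minima on both sides were optimised at B3LYP-D3(BJ)/def2-SVP in the gas phase; every other level is a single point on those structures. How high is the barrier, and how far does the number depend on the level that is named with it?

A word on conventions: barriers are counted from the separated molecules; unless something else is named they are given in electronic energy, in the gas phase, at B3LYP-D3(BJ)/def2-SVP.

The shifts come ahead of the barriers. Set against B3LYP-D3(BJ)/def2-SVP, B3LYP/6-31G(d)//B3LYP-D3(BJ)/def2-SVP raises the barrier, counted from the separated molecules, by 11.1 kcal/mol, both in electronic energy in the gas phase. Set against B3LYP-D3(BJ)/def2-SVP, M06-2X/6-311+G(d,p)//B3LYP-D3(BJ)/def2-SVP raises the barrier, counted from the separated molecules, by 1.5 kcal/mol, both in electronic energy in the gas phase. Set against B3LYP-D3(BJ)/def2-SVP, PBE0-D3(BJ)/def2-SVP//B3LYP-D3(BJ)/def2-SVP lowers the barrier, counted from the separated molecules, by 3.6 kcal/mol, both in electronic energy in the gas phase. Set against B3LYP-D3(BJ)/def2-SVP, ωB97X-D/def2-SVP//B3LYP-D3(BJ)/def2-SVP raises the barrier, counted from the separated molecules, by 2.2 kcal/mol, both in electronic energy in the gas phase.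

Now the barriers themselves: keeping the structures of the saddle point and of the minima on both sides as B3LYP-D3(BJ)/def2-SVP gave them, the barrier in electronic energy above the separated molecules in the gas phase is 18.8 kcal/mol at B3LYP-D3(BJ)/def2-SVP, 29.9 kcal/mol at B3LYP/6-31G(d), 20.3 kcal/mol at M06-2X/6-311+G(d,p), 15.3 kcal/mol at PBE0-D3(BJ)/def2-SVP and 21.0 kcal/mol at ωB97X-D/def2-SVP.

What does each level say of the energy of the adduct against the two starting molecules? At the geometry's own level the calculation finds a -6.8 kcal/mol reaction energy in electronic energy between the separate, relaxed molecules of the two sides at B3LYP-D3(BJ)/def2-SVP in the gas phase. Next comes a 2.2 kcal/mol reaction energy in electronic energy between the separate, relaxed molecules of the two sides at B3LYP/6-31G(d)//B3LYP-D3(BJ)/def2-SVP in the gas phase. The third entry is a -11.3 kcal/mol reaction energy in electronic energy between the separate, relaxed molecules of the two sides at M06-2X/6-311+G(d,p)//B3LYP-D3(BJ)/def2-SVP in the gas phase. The fourth level yields a -15.7 kcal/mol reaction energy in electronic energy between the separate, relaxed molecules of the two sides at PBE0-D3(BJ)/def2-SVP//B3LYP-D3(BJ)/def2-SVP in the gas phase. The series closes with a -13.0 kcal/mol reaction energy in electronic energy between the separate, relaxed molecules of the two sides at ωB97X-D/def2-SVP//B3LYP-D3(BJ)/def2-SVP in the gas phase.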